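`COC(=O)C[N+:1](=[CH2:6])[O-:7].FC[C:5]#[CH:8]>>COC(=O)C[N:1]1[CH2:6][C:5](CF)=[CH:8][O:7]1`

`COC(=O)C[N+:1](=[CH2:6])[O-:7].FC(F)C[C:5]#[CH:8]>>COC(=O)C[N:1]1[CH2:6][C:5](CC(F)F)=[CH:8][O:7]1`

Each of the two reactions drawn here, read from left to right, is a 1,3-dipolar cycloaddition of a nitrone to an alkyne.

From the fluoro member to the difluoromethyl member one thing changes: the fluorine on the alkyne's methylene carbon is replaced by a difluoromethyl group. That methylene carbon is bonded to C5, an atom that gains a bond, and it takes no part in the bond changes itself, which puts the changed group one atom removed from C5. The other partner is the same nitrone in both members: C6 is a methylene end doubly bonded to N1, N1 carries the formal plus charge, O7 carries the formal minus charge, and N1 also bears a methylene group attached to a methyl ester. The alkyne is terminal, with a hydrogen on C8 and the side chain on C5. In both members two bonds form, C6-C5 and O7-C8. C6-N1 drops to a single bond and C5-C8 drops to a double bond; no bond breaks as drawn. Each product is a five-membered ring of one nitrogen, one oxygen and three carbons, with the nitrogen and oxygen bonded to each other. The ring's carbon-carbon double bond carries the side chain at one end: a fluoromethyl group in the fluoro member, and in the difluoromethyl member a methylene carbon bearing the difluoromethyl group.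

The geometries come from B3LYP-D3(BJ)/def2-SVP for both levels; all barriers here are electronic energies in the gas phase; a gap is called only where it is larger than 1.0 kcal/mol; the two barriers have one kind of zero: the separated molecules. For the fluoro member the barrier at B3LYP/def2-SVP is 11.5 kcal/mol, for the difluoromethyl member it is 12.9 kcal/mol; between the two lies a gap of 1.4 kcal/mol, the fluoro member being the lower. At B3LYP-D3(BJ)/def2-SVP the calculation gives 2.7 kcal/mol for the fluoro member and 3.6 kcal/mol for the difluoromethyl member; at 0.9 kcal/mol apart the two are too close to call. The change from B3LYP/def2-SVP to B3LYP-D3(BJ)/def2-SVP moves the fluoro member's barrier by -8.8 kcal/mol and the difluoromethyl member's by -9.3 kcal/mol; with its sign, as the difluoromethyl member's barrier less the fluoro member's, the gap reads +1.4 kcal/mol and then +0.9 kcal/mol: a move of 0.5 kcal/mol. Over 266 counted pairs, made of 274 reactions of this class, a barrier's move has a median size of 7.4 kcal/mol, a gap's move one of 0.6 kcal/mol, and eight of ten gaps move by no more than 1.1 kcal/mol; where the gap is called at B3LYP/def2-SVP, in 181 pairs, the order holds at B3LYP-D3(BJ)/def2-SVP in 157, turns in 2 and is too close to call in 22; the count holds this pair too. For a further pair of this class, the gap at B3LYP/def2-SVP carries over to B3LYP-D3(BJ)/def2-SVP as it is, within 1.1 kcal/mol in eight cases of ten; against a gap's 0.6 kcal/mol, a barrier's own median move is 7.4 kcal/mol: twice as much or more; what is counted is how the change of level carries through a pair, not the error of either level. Here the gap moves by 0.5 kcal/mol and so lies within the 1.1 kcal/mol that eight of ten keep; the order of the two is called at B3LYP/def2-SVP and too close to call at B3LYP-D3(BJ)/def2-SVP.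

How often such an estimate holds was counted on some computed cases of the class; for further cases it may hold less often.

On the same geometries the more reliable ωB97M-V/def2-TZVP gives barriers of 9.0 kcal/mol for the fluoro member and 10.9 kcal/mol for the difluoromethyl member. By those values the fluoro member has the lower barrier.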